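How high is the barrier when this furan adds across the alkene of the substrate, and how close can someone get from the structures?

Start with the drawn structures: `c1(/[CH:3]=[CH:4]/C(c2ccc(s2)Cl)=O)ccccc1O.[cH:7]1o[cH:2][cH:5][cH:6]1>>c1cc(Cl)sc1C(=O)[C@@H:4]1[C@H:2]2[CH:5]=[CH:6][C@H:7](O2)[C@H:3]1c1ccccc1O`. In the substrate, C3 and C4 are the two alkene carbons. C4 is joined to the ketone carbonyl, whose other side carries a thiophene ring bearing chlorine, and C3 carries a phenyl ring with a hydroxyl group. In the furan, C2 and C7 are the two carbons next to the oxygen, and C5 and C6 lie between them on the other side of the ring. Reading from left to right, C3-C7 and C4-C2 form. C4-C3 falls to a single bond, C7-C6 and C5-C2 each drop to a single bond, and C6-C5 becomes double. In the product the furan oxygen stands as a bridge between C2 and C7.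

In kind, the step is a Diels-Alder reaction.

Take the forecast next. The forecaster was shown the drawings, the changing bonds, the method and what was asked, but no number. It reasoned that the furan would be a poor diene, since the reaction would sacrifice its aromatic stabilisation. It thought the ketone carbonyl alone would activate the alkene. It expected the hydroxyphenyl group on C3 to work against that activation. The forecaster argued that the gas phase and the lack of a catalyst would push the barrier up, and it reasoned that counting from the bound partners would raise the value further. For the geometry, the forecaster reasoned that the carbonyl would polarise the alkene and make C3 the electrophilic end. It expected the furan to bond to C3 first, with charge at C4 spread into the carbonyl. It concluded that C3-C7 should be the shorter bond and that C4-C2 should be the longer one.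

Now to the calculation.

A neural network potential named OrbMol v2 yielded both geometries and energies. The potential imitates ωB97M-V with def2-TZVPD. A small network trained on related steps at the potential's target DFT level corrected both geometries and energies. For what comes next, counting starts at the complex of the two partners, with gas-phase electronic energy.

The step faces a 25.2 kcal/mol barrier. The blind guess of 27.0 kcal/mol for the barrier came out 1.8 kcal/mol too high. Across the whole step the computation finds an energy of reaction of -3.5 kcal/mol between the minima at either end. A single arrangement and conformer of the partners was followed, and a lower one is not ruled out.

Let us look at the bonds themselves. GFN2-xTB yielded both the charges and the Wiberg bond orders. The alkene of the substrate shows a C4-C3 bond order of 1.37 in the transition structure. In the furan ring the computed structure has a C7-C6 bond order of 1.27, a C6-C5 bond order of 1.57 and a C5-C2 bond order of 1.29. The two new bonds stand at a C3-C7 bond order of 0.40 and a C4-C2 bond order of 0.34.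

Last come the distances. The computed saddle point shows C3-C7 measuring 2.06 Å. The guess of 2.05 Å for C3-C7 ended up 0.01 Å too short. The partner bond shows C4-C2 of length 2.14 Å in the transition structure. The guess of 2.42 Å for C4-C2 ended up 0.28 Å too long. The carbonyl group on the alkene lies away from the diene (exo), and the other approach is not told here.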